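`[CH:1]#[CH:6].Clc1ccccc1[S:4][OH:3]`

The sulfur S4 carries two groups: a benzene ring, with a chlorine on the ring carbon next to the one bonded to S4, and the oxygen O3, which bears H3. The partner is the simplest alkyne. A triple bond joins C1 and C6, and each of these two carbons carries one hydrogen and no other group.

What do the two molecules become? The reaction as drawn is `[CH:1]#[CH:6].Clc1ccccc1[S:4][OH:3]>>Clc1ccccc1[S@@:4]([CH:6]=[CH2:1])=[O:3]`. As drawn, from left to right, this step is a syn addition of a sulfenic acid to an alkyne over five centres, giving the vinyl sulfoxide. Reading the two sides, C1-H3 and C6-S4 form and O3-H3 breaks. The five atoms in play are C1, C6, S4, O3 and H3. The product keeps the chlorinated ring on S4, with O3 now doubly bonded to sulfur, and C1 and C6 now share a double bond.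

How high is the saddle point on the way there? One saddle point can be quoted with several numbers. Throughout, unless the sentence names something else, read every energy as electronic energy at ωB97M-V/def2-TZVP on geometries from B3LYP-D3(BJ)/def2-SVP in the gas phase and every barrier as measured from the separated molecules. On that footing, the step has a barrier that comes to 13.1 kcal/mol in electronic energy above the separated molecules at ωB97M-V/def2-TZVP//B3LYP-D3(BJ)/def2-SVP in the gas phase.

What happens to that number when the structures stay as they are and the method is replaced? Here one set of structures, the saddle point and the minima on both sides as optimised at B3LYP-D3(BJ)/def2-SVP, gives a barrier in electronic energy above the separated molecules in the gas phase of 7.3 kcal/mol at B3LYP-D3(BJ)/def2-SVP, 8.8 kcal/mol at B3LYP-D3(BJ)/def2-TZVP, 12.2 kcal/mol at ωB97X-D/def2-SVP, 13.1 kcal/mol at ωB97X-D/def2-TZVP and 13.1 kcal/mol at ωB97M-V/def2-TZVP.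

How large is each shift against the level of the geometries themselves? Three comparisons settle this. For the first, going from B3LYP-D3(BJ)/def2-SVP to B3LYP-D3(BJ)/def2-TZVP//B3LYP-D3(BJ)/def2-SVP, in electronic energy in the gas phase, raises the barrier, counted from the separated molecules, by 1.5 kcal/mol. For the second, going from B3LYP-D3(BJ)/def2-SVP to ωB97X-D/def2-SVP//B3LYP-D3(BJ)/def2-SVP, in electronic energy in the gas phase, raises the barrier, counted from the separated molecules, by 4.9 kcal/mol. For the third, going from B3LYP-D3(BJ)/def2-SVP to ωB97X-D/def2-TZVP//B3LYP-D3(BJ)/def2-SVP, in electronic energy in the gas phase, raises the barrier, counted from the separated molecules, by 5.8 kcal/mol.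

And what does a surrounding continuum do to the barrier? Four calculations answer, two for each liquid. In the first pair, the barrier, counted from the separated molecules, rises by 1.5 kcal/mol on the way from the gas phase into the SMD (solvation model based on density) continuum model of toluene, at B3LYP-D3(BJ)/def2-SVP, in electronic energy, and the barrier, counted from the separated molecules, rises by 2.3 kcal/mol on the way from the gas phase into a conductor-like polarizable continuum model of toluene, at B3LYP-D3(BJ)/def2-SVP, in electronic energy. In the second pair, the barrier, counted from the separated molecules, rises by 3.6 kcal/mol on the way from the gas phase into the SMD (solvation model based on density) continuum model of acetonitrile, at B3LYP-D3(BJ)/def2-SVP, in electronic energy, and the barrier, counted from the separated molecules, rises by 4.1 kcal/mol on the way from the gas phase into a conductor-like polarizable continuum model of acetonitrile, at B3LYP-D3(BJ)/def2-SVP, in electronic energy.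

Where does the step lead, once the vinyl sulfoxide has formed? The path has a -19.1 kcal/mol reaction energy in electronic energy between the minima at the two ends of the path at B3LYP-D3(BJ)/def2-SVP in the gas phase. It also has a -24.6 kcal/mol reaction energy in electronic energy between the minima at the two ends of the path at ωB97M-V/def2-TZVP//B3LYP-D3(BJ)/def2-SVP in the gas phase.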